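`C[Si](C)(C)[C:5]1=[CH:6][O:8][C@@H:9]1C`

Start with the groups as drawn: a trimethylsilyl group sits on C5, a methyl group and one hydrogen sit on C9, and one hydrogen sits on C6. Here is the whole reaction: `C[Si](C)(C)[C:5]1=[CH:6][O:8][C@@H:9]1C>>C[Si](C)(C)/[C:5](=[CH:9]\C)[CH:6]=[O:8]`. As drawn, from left to right, this step is a four-electron ring opening of a 2H-oxete.

What is the reactant, then? It is a four-membered ring of three carbons and one oxygen, and you can walk round it: C5, C6, O8, C9, and back to C5. The one double bond of the ring is C6-C5. O8 has two single bonds, one to C6 and one to C9. C9 is the one stereocentre of the molecule, and it is bonded to C5 by a single bond. C5 bears no hydrogen. The silicon atom of its trimethylsilyl group carries three methyl groups, and none of the bonds of that group changes.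

Which bond is lost? O8-C9 breaks, and the ring opens. You will find no bond here between two atoms that were apart in the reactant; the other three changes are changes of order between atoms already bonded. And what are those three? O8-C6 rises to a double bond. C5-C9 rises to a double bond. C6-C5 drops to a single bond. Reactant and product are isomers: no atom enters or leaves.

What do you have at the end? An open chain with no ring. C6 is now an aldehyde carbon, with its hydrogen and a double bond to O8. C5 keeps the trimethylsilyl group and has a new double bond to C9, which still holds its methyl group and hydrogen. As drawn, the methyl group and the trimethylsilyl group stand on the same side of that new double bond, and the stereocentre at C9 is gone.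

In this class one molecule passes through the saddle point; level, geometries and harmonic frequencies: B3LYP-D3(BJ)/def2-SVP; an ideal gas, 298.15 K, 1 atm; barriers count from the reactant at its lowest located minimum. A Gibbs free energy of activation adds to the electronic barrier the changes in zero-point energy, thermal enthalpy and, times minus the temperature, entropy. This reaction's barrier: 22.8 kcal/mol in electronic energy, 20.7 kcal/mol in free energy; the correction is -2.1 kcal/mol. The entropy term alone comes to -0.4 kcal/mol: a single molecule keeps its translation and nearly all its rotation on the way to the saddle point. In the 212 reactions counted for this class the median correction is -1.9 kcal/mol, four in five from -2.6 kcal/mol to -1.0 kcal/mol; here it lies inside that range. A margin of 0.9 kcal/mol around the electronic barrier less 1.9 kcal/mol took in at least four in five of these reactions: keep it for a further reaction. Here: 22.8 kcal/mol less 1.9 kcal/mol leaves 20.9 kcal/mol, against 20.7 kcal/mol computed: 0.2 kcal/mol apart, inside the margin.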